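`CC(C)(C)[C:7]1=[CH:2][C@H:11]2[N:3]=[N:1][C@:10]1(C)[N:4]=[N:8]2>>CC(C)(C)[c:7]1[c:10](C)[n:1][n:3][cH:11][cH:2]1.[N:8]#[N:4]`

`CCOC1=[CH:2][C@@H:11]2[N:3]=[N:1][C@@:10]1(C)[N:4]=[N:8]2>>CCOc1[c:10](C)[n:1][n:3][cH:11][cH:2]1.[N:8]#[N:4]`

One class holds both reactions shown: taken from left to right as drawn, either one is a retro-Diels-Alder loss of dinitrogen from the bicyclic adduct of an azine and an alkyne.

One change separates the two drawings: the group on C7, a tert-butyl group in the tert-butyl member and an ethoxy group, attached through its oxygen, in the ethoxy member. Everything else in these notes goes for both members. Left-hand side: one bicyclic molecule, bridgeheads C10 and C11, joined by three two-atom bridges, C7-C2, N3-N1 and N4-N8, each drawn as a double bond. Right-hand side: two molecules, a pyridazine and dinitrogen. C10-N4 and N8-C11 are gone. N4-N8, a double bond on the left, is the triple bond of dinitrogen on the right. The six-membered ring of C10, C7, C2, C11, N3 and N1 has two double bonds and four single bonds on the left; on the right all six are delocalised ring bonds. The changed group stands on C7 on both sides, so it sits on a ring atom of the pyridazine. Note for later: C7 is next to C10, one end of C10-N4, and lies two bonds from C11, one end of N8-C11, by way of C2.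

The four numbers rest on the structures optimised in the gas phase; both reaction energies are defined alike: the difference between the separate, relaxed molecules of the two sides, with the left-hand side subtracted; reaction energies are ranked with their signs, the more negative being the lower, and not ranked at 1.0 kcal/mol or less apart; the level B3LYP-D3(BJ)/def2-SVP and electronic energy are common to the four reaction energies.

In the gas phase, -57.8 kcal/mol is computed as the reaction energy of the tert-butyl member, -62.1 kcal/mol as that of the ethoxy member; the ethoxy member's reaction energy is the lower of the two, by 4.3 kcal/mol.

In a conductor-like polarizable continuum model of acetonitrile the reaction energy of the tert-butyl member is -59.6 kcal/mol and that of the ethoxy member -64.4 kcal/mol; the difference comes to 4.8 kcal/mol, and the lower value belongs to the ethoxy member.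

Run the ethoxy member's reaction forwards and the tert-butyl member's backwards, on paper: the energy of that exchange is the ethoxy member's reaction energy less the tert-butyl member's.

Between the gas phase and the conductor-like model of acetonitrile the shifts in reaction energy are -1.8 kcal/mol for the tert-butyl member, -2.3 kcal/mol for the ethoxy member; the difference reads -4.3 kcal/mol in the gas phase and -4.8 kcal/mol in the conductor-like model of acetonitrile and so changes by 0.5 kcal/mol.

For this class the count runs over 48 pairs, which draw on 35 reactions: the median shift of a reaction energy is 1.8 kcal/mol in size, the median change of a difference 0.2 kcal/mol; eight in ten differences change by 0.5 kcal/mol or less; ranking is possible in the gas phase for 26 pairs: in the conductor-like model of acetonitrile the ranking comes out the same in 25, opposite in none, too close to call in 1; this pair is part of that count.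

On a further pair from this class, take the difference as it stands in the gas phase and use that value in the conductor-like model of acetonitrile: eight pairs out of ten stay within 0.5 kcal/mol; of the 26 ranked pairs the ranking survives in 25; for a single reaction energy the median shift is 1.8 kcal/mol, two times the difference's 0.2 kcal/mol or more; agreement between the two settings is counted; the accuracy of the continuum model is a separate matter.

For this pair the rule is off by 0.5 kcal/mol, a miss within the 0.5 kcal/mol that covers eight pairs in ten; in the gas phase as in the conductor-like model of acetonitrile, the lower reaction energy belongs to the ethoxy member.

How often such an estimate holds was counted on some computed cases of the class; for further cases it may hold less often.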